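Two bonds have to be made in `CC(=O)[CH:3]=[N+:4]=[N-:5].COC(=O)[C:7]#[C:6]C(F)(F)F>>COC(=O)[C:7]1=[C:6](C(F)(F)F)[C@H:3](C(C)=O)[N:4]=[N:5]1`: C3-C6 and N5-C7. The step drawn here, read from left to right, is a 1,3-dipolar cycloaddition of a diazo compound to an alkyne.

What are the two molecules on the left? The diazo compound `CC(=O)[CH:3]=[N+:4]=[N-:5]` is built around the chain C3, N4, N5. C3 holds one hydrogen and an acetyl group, and a double bond joins it to N4. N4 bears a formal positive charge. A second double bond joins N4 to the terminal atom N5, which bears a formal negative charge. The alkyne `COC(=O)[C:7]#[C:6]C(F)(F)F` has a triple bond between C6 and C7 and holds no hydrogen on either of these carbons: C6 bears a trifluoromethyl group, and C7 bears a methyl ester group.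

What stands on the right? The one product `COC(=O)[C:7]1=[C:6](C(F)(F)F)[C@H:3](C(C)=O)[N:4]=[N:5]1` is a neutral ring of five atoms, running C3, C6, C7, N5, N4 and back to C3. Its two double bonds lie between C6 and C7 and between N4 and N5.

How are the two molecules joined? C3-C6 links the diazo carbon to the alkyne carbon with the trifluoromethyl group, and N5-C7 links the terminal nitrogen to the alkyne carbon with the ester group.

Which bonds of the left side are gone? The triple bond between C6 and C7 is gone, and C3-N4 drops to a single bond.

What has become of C3? It is a ring carbon with four different neighbours: hydrogen, the acetyl group, C6 and N4. The product is drawn with one configuration at this centre.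

Reaction energies are differences between the separate, relaxed molecules of the two sides; the two levels differ in how the energy is computed, not in the structures: the geometries are those of B3LYP-D3(BJ)/def2-SVP; the comparison is of electronic energies in the gas phase.

At B3LYP/def2-SVP this step's reaction energy is -41.2 kcal/mol; at B3LYP-D3(BJ)/def2-SVP it is -49.9 kcal/mol: a shift of -8.7 kcal/mol.

In this class, with 479 steps counted, shifts run from -9.5 kcal/mol to -5.5 kcal/mol in eight cases of ten, with a median of -7.3 kcal/mol; this step is among those counted and lies inside that span.

On a further step of the class, the estimate of the reaction energy at B3LYP-D3(BJ)/def2-SVP is the value at B3LYP/def2-SVP less 7.3 kcal/mol, with a margin of 2.2 kcal/mol, as far as that span reaches from the median; the margin tells how well the one level can stand in for the other in this class, not how accurate either is.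

On this step: -41.2 kcal/mol less 7.3 kcal/mol gives -48.5 kcal/mol, against -49.9 kcal/mol at B3LYP-D3(BJ)/def2-SVP; the difference, 1.4 kcal/mol, is inside the margin.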